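`CC(C)[C:3]1=[C:1](Cl)[C:10](=[O:4])[C:7](=[O:9])[O:8]1>>CC(C)[C:3]([C:1](Cl)=[C:10]=[O:4])=[O:8].[C-:7]#[O+:9]`

`CC(C)O[C:3]1=[C:1](Cl)[C:10](=[O:4])[C:7](=[O:9])[O:8]1>>CC(C)O[C:3]([C:1](Cl)=[C:10]=[O:4])=[O:8].[C-:7]#[O+:9]`

As drawn, from left to right, either reaction is a loss of carbon monoxide from a furan-2,3-dione to an alpha-oxoketene.

The single change between the two structures is the group on C3: the isopropyl member carries an isopropyl group there, attached through carbon, and the isopropoxy member carries an isopropoxy group, attached through its oxygen. Everything else in the two drawings is the same. Each starting molecule is a five-membered ring of four carbons and one oxygen. C3 is double-bonded to C1, which bears the chlorine. C1 is joined to the carbonyl carbon C10, with its oxygen O4, and C10 is joined to a second carbonyl carbon, C7, with its oxygen O9. C7 is joined to the ring oxygen O8, and O8 is joined to C3, which completes the ring. In both reactions O8-C7 and C7-C10 break. C7 leaves the ring with O9 on it, as carbon monoxide. O8-C3 rises to a double bond, C1-C3 drops to a single bond, C10-C1 rises to a double bond, and C7-O9 rises to a triple bond. The changed group stands on C3, which loses no neighbour, next to O8, which loses its bond to C7. The open-chain product keeps that group on C3, now a ketone carbon in the isopropyl member and an ester carbon in the isopropoxy member, and C1, with its chlorine, links C3 to the ketene carbon C10.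

The two barriers have the same kind of zero: the reactant at its lowest located minimum; at 1.0 kcal/mol or less a gap counts as too close to call; both media use one set of geometries, optimised in the gas phase; the kind of energy and the level stay the same throughout: electronic energy, at B3LYP-D3(BJ)/def2-SVP.

In the gas phase the barrier is 30.7 kcal/mol for the isopropyl member and 21.1 kcal/mol for the isopropoxy member: the isopropoxy member has the lower barrier, by 9.6 kcal/mol.

In a conductor-like polarizable continuum model of toluene, the isopropyl member has a barrier of 32.6 kcal/mol and the isopropoxy member one of 23.3 kcal/mol; the gap is 9.3 kcal/mol, and the lower barrier is the isopropoxy member's.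

The change from the gas phase to the conductor-like model of toluene moves the isopropyl member's barrier by +1.9 kcal/mol and the isopropoxy member's by +2.2 kcal/mol: the gap (the isopropoxy member's barrier less the isopropyl member's) goes from -9.6 kcal/mol to -9.3 kcal/mol and so moves by 0.3 kcal/mol.

For the 345 pairs counted in this class, which 238 reactions make up, a barrier's move has a median size of 1.6 kcal/mol, a gap's move one of 0.2 kcal/mol, and eight of ten gaps move by no more than 0.5 kcal/mol; counted over the 196 pairs whose gap is called in the gas phase: the same order in the conductor-like model of toluene in 185, the other order in none, too close to call in 11; this pair is among those counted.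

As for a further pair of this class, the gap in the gas phase stands for the gap in the conductor-like model of toluene, give or take 0.5 kcal/mol in eight cases of ten; a single barrier is another matter: its median move, 1.6 kcal/mol, is at least twice the gap's, 0.2 kcal/mol; these numbers are on the change of medium alone, not on how true the continuum model is.

For this pair the gap's move is 0.3 kcal/mol: within the 0.5 kcal/mol that covers eight cases of ten; the pair's order holds: the isopropoxy member has the lower barrier in the gas phase and in the conductor-like model of toluene.

How often such an estimate holds was counted on some computed cases of the class; for further cases it may hold less often.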